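Study notes, diazo step. The drawing comes first: `CC(=O)OCC[CH2:8][C:5](=O)[CH:4]=[N+:1]=[N-:9]>>CC(=O)OCC[CH2:8][CH:4]=[C:5]=O.[N:1]#[N:9]`. C4 carries one hydrogen and the diazo unit, with N1 bonded to it and N9 at the end. Next to C4 sits the carbonyl carbon C5, which also bears the methylene C8. C8 starts a chain of three methylene groups that ends at the ester group. C4-N1 breaks and C8-C5 breaks. C8-C4 forms, C5-C4 rises to a double bond, and N1-N9 rises to a triple bond. The step drawn here, read from left to right, is a Wolff rearrangement.

How high should this be? The forecaster pictured C8 bridging C4 and C5 in a single transition state. It reasoned that the delocalisation of the diazo carbon into the carbonyl would be partly given up there. It argued that a primary alkyl group would give the bridge only moderate help, and that the carbonyl would assist nitrogen loss. The forecaster expected a barrier within thermal reach. For the overall energy, the strong nitrogen triple bond and one extra free molecule should pay for the step. The forecaster thought that forming the ketene would give part of that back, so the step should end clearly downhill.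

Now the real height. Barriers are counted from the reactant at its lowest located minimum; unless something else is named they are given in electronic energy, in the gas phase, at ωB97M-V/def2-TZVP//B3LYP-D3(BJ)/def2-SVP. In bare electronic energy the calculation arrives at a 32.7 kcal/mol barrier in electronic energy above the reactant at its lowest located minimum at ωB97M-V/def2-TZVP//B3LYP-D3(BJ)/def2-SVP in the gas phase. The blind forecast of 27.0 kcal/mol for the barrier in electronic energy above the reactant at its lowest located minimum at ωB97M-V/def2-TZVP//B3LYP-D3(BJ)/def2-SVP in the gas phase lies 5.7 kcal/mol under the calculated value.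

Zero-point energy is the vibrational energy a molecule keeps even at absolute zero. Counting it leaves a 28.8 kcal/mol barrier in electronic energy with zero-point energy above the reactant at its lowest located minimum at ωB97M-V/def2-TZVP//B3LYP-D3(BJ)/def2-SVP in the gas phase. Enthalpy comes next, with a 29.6 kcal/mol barrier in enthalpy above the reactant at its lowest located minimum at ωB97M-V/def2-TZVP//B3LYP-D3(BJ)/def2-SVP in the gas phase. The harmonic treatment yields a 27.2 kcal/mol barrier in free energy (harmonic, 1 atm) above the reactant at its lowest located minimum at ωB97M-V/def2-TZVP//B3LYP-D3(BJ)/def2-SVP in the gas phase. Handling the low modes after Grimme yields a 27.8 kcal/mol barrier in free energy (low modes after Grimme, 1 atm) above the reactant at its lowest located minimum at ωB97M-V/def2-TZVP//B3LYP-D3(BJ)/def2-SVP in the gas phase. The other standard state brings a 27.2 kcal/mol barrier in free energy (harmonic, 1 M) above the reactant at its lowest located minimum at ωB97M-V/def2-TZVP//B3LYP-D3(BJ)/def2-SVP in the gas phase. With the Grimme treatment, that state brings a 27.8 kcal/mol barrier in free energy (low modes after Grimme, 1 M) above the reactant at its lowest located minimum at ωB97M-V/def2-TZVP//B3LYP-D3(BJ)/def2-SVP in the gas phase.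

How far does the height move with functional and basis? Keeping the structures of the saddle point and of the minima on both sides as B3LYP-D3(BJ)/def2-SVP gave them, the barrier in electronic energy above the reactant at its lowest located minimum in the gas phase is 43.1 kcal/mol at B3LYP-D3(BJ)/def2-SVP, 37.5 kcal/mol at B3LYP-D3(BJ)/def2-TZVP, 36.8 kcal/mol at M06-2X/def2-TZVP, 48.0 kcal/mol at PBE0-D3(BJ)/def2-SVP and 32.7 kcal/mol at ωB97M-V/def2-TZVP. Spelled out as shifts, going from B3LYP-D3(BJ)/def2-SVP to B3LYP-D3(BJ)/def2-TZVP//B3LYP-D3(BJ)/def2-SVP, in electronic energy in the gas phase, lowers the barrier, counted from the reactant at its lowest located minimum, by 5.6 kcal/mol. Likewise, going from B3LYP-D3(BJ)/def2-SVP to M06-2X/def2-TZVP//B3LYP-D3(BJ)/def2-SVP, in electronic energy in the gas phase, lowers the barrier, counted from the reactant at its lowest located minimum, by 6.3 kcal/mol. In the other direction, going from B3LYP-D3(BJ)/def2-SVP to PBE0-D3(BJ)/def2-SVP//B3LYP-D3(BJ)/def2-SVP, in electronic energy in the gas phase, raises the barrier, counted from the reactant at its lowest located minimum, by 4.9 kcal/mol.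

Last, where the step leads. The path ends with a reaction energy in electronic energy between the minima at the two ends of the path at ωB97M-V/def2-TZVP//B3LYP-D3(BJ)/def2-SVP in the gas phase that comes to -33.5 kcal/mol. Next comes a reaction energy in electronic energy between the minima at the two ends of the path at B3LYP-D3(BJ)/def2-SVP in the gas phase that comes to -22.8 kcal/mol. The step closes with a reaction energy in electronic energy between the separate, relaxed molecules of the two sides at ωB97M-V/def2-TZVP//B3LYP-D3(BJ)/def2-SVP in the gas phase that comes to -32.3 kcal/mol. The blind forecast of -17.0 kcal/mol for the reaction energy in electronic energy between the separate, relaxed molecules of the two sides at ωB97M-V/def2-TZVP//B3LYP-D3(BJ)/def2-SVP in the gas phase lies 15.3 kcal/mol over the calculated value.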